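How high is the barrier for this step? We leave that open for the moment and look at what is on our board: `[Rh+2:1]<-1<-2<-3<-4([O:6]C(=[O:4])C(C)(C)C)(<-[cH]5[cH]1[cH]2[cH]3[cH-]45)<-[n:3]1c(c(C#N)c(-c2ccc(cc2Cl)Cl)cc1-c1scc[cH:5]1)OCC>>[Rh+2:1]<-1<-2<-3<-4<-5(<-[O:6]=C([OH:4])C(C)(C)C)(<-[cH]6[cH-]4[cH]1[cH]3[cH]26)[c:5]1ccsc1-c1cc(-c2c(cc(Cl)cc2)Cl)c(C#N)c(OCC)[n:3]51`

The geometries and energies stem from OrbMol v2 (a neural network potential). We begin at the metal and work outward. In the starting complex Rh1 holds cyclopentadienyl and pivalate. The carboxylate sits on Rh1 through O6, while O4 is its carbonyl oxygen, and a tert-butyl group hangs from the carbon between them. N3 of a pyridine ring also sits on Rh1. We walk around that ring: the carbon on one side of N3 bears an ethoxy group, the next bears a cyano group, and the next bears a phenyl ring with chlorine beside its point of attachment and opposite it. The carbon on the other side of N3 bears a thiophene ring, joined through the carbon beside sulfur, and C5 is the neighbour of that joining carbon, with H5 on it. By the drawing, Rh1-C5 and H5-O4 form, and C5-H5 breaks. The change drawn is a metalation of an aromatic carbon by rhodium, with the proton passed to a bound carboxylate. In the end structure, a new ring holds Rh1, N3, C5 and the carbons that join pyridine to thiophene, and O6 stays on Rh1 as the carbonyl oxygen of the acid.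

The drawing leaves some questions open. Is C5 already touching the metal before anything moves? It is not drawn, but at the start C5 is in contact with Rh1. What charge does the whole carry? The whole holds one positive charge in all, and no counterion was included. Which form of the carboxylate stands at our zero? The start is the form with one arm of the carboxylate free, and the cost of getting there from the chelate is left out. This is one step of the cycle, from a complex treated as formed.

Now we follow the shape through the step. How does the metal reach its carbon? In the first minimum Rh1-C5 is 2.50 Å, at the transition state 2.19 Å, in the second minimum 2.02 Å. How far has H5 travelled at the transition state? C5-H5 is 1.08 Å in the first minimum and 1.28 Å at the saddle. H5-O4 goes from 1.38 Å at the transition state to 0.98 Å in the second minimum. The angle C5-H5-O4 is 167° in the transition structure. What do the atoms already on the metal do meanwhile? Rh1-N3 goes from 2.09 Å in the first minimum to 2.11 Å at the saddle and to 2.12 Å in the second minimum. At the saddle point Rh1-O6 measures 2.08 Å; it is 2.03 Å in the first minimum and 2.14 Å in the second minimum. We then read the angles at Rh1. The angle N3-Rh1-C5 is 79° at the saddle point and 79° in the second minimum. The angle O6-Rh1-C5 is 99° at the saddle.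

We turn at last to the energies. OrbMol v2 approximates ωB97M-V/def2-TZVPD; a small network taught at this level on like steps corrected its electronic energies. Zero-point energy is not part of the electronic energies, and a hydrogen moves in this step. The measure is gas-phase electronic energy, from the starting minimum. Our opening question now has its answer, a 7.5 kcal/mol barrier. One starting conformer stands behind the barrier. The end lies 12.4 kcal/mol below the start.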